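The cyanomethyl member: `N#CC[C:8]#[N+:2][S-:1].C[C:5](C)=[CH:3]c1ncco1>>C[C:5]1(C)[C:8](CC#N)=[N:2][S:1][C@@H:3]1c1ncco1`. The methyl member: `C[C:8]#[N+:2][S-:1].C[C:5](C)=[CH:3]c1ncco1>>C[C:8]1=[N:2][S:1][C@H:3](c2ncco2)[C:5]1(C)C`. As drawn, from left to right, either reaction is a 1,3-dipolar cycloaddition of a nitrile sulfide to an alkene.

The alkene is the same in the cyanomethyl member and the methyl member, `C[C:5](C)=[CH:3]c1ncco1`: C5 carries two methyl groups and is double-bonded to C3, and C3 carries one hydrogen and a ring. That ring has five members, among them one nitrogen and one oxygen, and it is attached through the carbon lying between those two heteroatoms. Also the same is the reacting chain of the nitrile sulfide, C8, N2 and S1, with C8 triple-bonded to N2, a formal positive charge on N2 and a formal negative charge on S1. In both reactions C8-C5 forms and S1-C3 forms. C8-N2 drops to a double bond and C5-C3 drops to a single bond; the drawing shows no bond breaking outright.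

The one group that is changed stands on C8. The cyanomethyl member carries a methylene joined to a cyano group there, `N#CC[C:8]#[N+:2][S-:1]`, and the methyl member carries a methyl group, `C[C:8]#[N+:2][S-:1]`. C8 is itself a reacting atom, one that gains a bond, and the changed group is attached directly to it.

Each product contains a new five-membered ring of one sulfur, one nitrogen and three carbons. This ring runs S1, N2, C8, C5, C3 and back to S1, with N2 double-bonded to C8. C5 keeps its two methyl groups, C3 keeps its hydrogen and its oxygen-containing ring, and C8 keeps the varied group: `CC1(C)C(CC#N)=NS[C@@H]1c1ncco1` for the cyanomethyl member and `CC1=NS[C@H](c2ncco2)C1(C)C` for the methyl member.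

Both members' barriers are counted from the separated molecules; the geometries come from B3LYP-D3(BJ)/def2-SVP for both kinds of energy, the harmonic frequencies from the same level; two barriers that lie 1.0 kcal/mol or less apart count as too close to call; the level and the medium stay the same throughout: B3LYP-D3(BJ)/def2-SVP, in the gas phase; the zero-point-corrected energy is the electronic energy plus the zero-point energy of the harmonic vibrations. In electronic energy, the cyanomethyl member has a barrier of 3.4 kcal/mol and the methyl member one of 7.8 kcal/mol; the gap is 4.4 kcal/mol, and the lower barrier is the cyanomethyl member's. The barriers in the zero-point-corrected energy are 4.5 kcal/mol for the cyanomethyl member and 8.9 kcal/mol for the methyl member; the gap is 4.4 kcal/mol, and the lower barrier is the cyanomethyl member's. Going from electronic energy to the zero-point-corrected energy, the barrier of the cyanomethyl member moves by +1.1 kcal/mol, that of the methyl member by +1.1 kcal/mol; the gap, the methyl member's barrier less the cyanomethyl member's, stays at +4.4 kcal/mol: no move, to the tenth. Among 522 counted pairs that 364 reactions of the class form, the median size of a barrier's move is 1.1 kcal/mol, that of a gap's move 0.1 kcal/mol; 0.3 kcal/mol or less holds for eight of ten gaps; of the 284 pairs whose gap is called in electronic energy, the order is kept in the zero-point-corrected energy by 270, turned round by none and too close to call for 14; this pair is one of those counted. Where a further pair of the class comes in, the gap in electronic energy stands for the gap in the zero-point-corrected energy, give or take 0.3 kcal/mol in eight cases of ten; the barriers themselves move at least twice as far: 1.1 kcal/mol in the median against 0.1 kcal/mol; these numbers leave aside how near the harmonic treatment comes to the truth. Worked on this pair: a move of 0.0 kcal/mol, within the 0.3 kcal/mol that eight of ten keep; the order of the two holds, with the cyanomethyl member the lower in electronic energy as in the zero-point-corrected energy.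

How often such an estimate holds was counted on some computed cases of the class; for further cases it may hold less often.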